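What has to happen in `O=[N+]([O-])c1cccc([C:8]([CH:9]=[C:1]=[O:2])=[O:7])c1.C[C:10]#[C:6]C>>C[c:10]1[o:7][c:8](-c2cccc([N+](=O)[O-])c2)[cH:9][c:1](=[O:2])[c:6]1C`, and what barrier does this step have?

Two bonds have to be made, O7-C10 and C1-C6, and no bond breaks outright. The step drawn here, read from left to right, is a [4+2] cycloaddition of an alpha-oxoketene with an alkyne to a 4H-pyran-4-one. Start with the alpha-oxoketene, which holds its reacting atoms in one open chain. O7 is the carbonyl oxygen on C8, C9 bears a single hydrogen, and C1 is the ketene carbon, double-bonded to both C9 and O2. C8 also carries the aryl group, a benzene ring with a nitro group meta to C8. In the alkyne, C10 and C6 are joined by a triple bond, each of them bears one methyl group, and neither carries a hydrogen. The two new bonds close a ring of six atoms: O7, C8, C9, C1, C6 and C10. Within that ring, O7-C8 drops to a single bond, C8-C9 rises to a double bond, and C9-C1 drops to a single bond. C10-C6 is a double bond in the product. There, O2 stands on C1, across the ring from O7, the aryl group stands on C8, next to O7, and the two methyl groups stand on the neighbouring carbons C10 and C6.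

A barrier is counted from the separated molecules; the geometries are those optimised in the gas phase, and a solvent model enters by single-point energies on them; all barriers rest on electronic energies from B3LYP-D3(BJ)/def2-SVP. In the gas phase this step's barrier is 12.7 kcal/mol; in a conductor-like polarizable continuum model of toluene it is 13.4 kcal/mol, and the shift is +0.7 kcal/mol. In the class as counted, 277 steps, the same change of medium shifts the barrier by +1.4 kcal/mol in the median, and by +0.8 kcal/mol to +1.8 kcal/mol in eight of ten; this step is one of the counted; it lies below that span. If a further step of this class is in question, to get the barrier in the conductor-like model of toluene, add 1.4 kcal/mol to the one in the gas phase, the margin being 0.6 kcal/mol, the span's greatest distance from the median; the margin is on the shift alone, not on how true the continuum model is. Carried out on this step, the rule gives 12.7 kcal/mol plus 1.4 kcal/mol, that is 14.1 kcal/mol; the barrier computed in the conductor-like model of toluene is 13.4 kcal/mol, so that 0.7 kcal/mol lies between the two, outside the margin; with nothing added the gap would be the same, 0.7 kcal/mol. B3LYP-D3(BJ)/def2-SVP puts this step's gas-phase barrier too low: on the same geometries ωB97M-V/def2-TZVP gives 20.3 kcal/mol.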